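Question: for the step `C[C:1](C)=[CH:9]F.C1CC1[C:6](=[O:2])[O:10][OH:7]>>C[C:1]1(C)[C@H:9](F)[O:7]1.C1CC1[C:6]([OH:2])=[O:10]`, what barrier and what reaction energy does each available level of theory give, and what shift separates each level from the level of the geometry?

C1-O7, C9-O7 and H7-O2 form; O7-O10 and O7-H7 break. Three bonds are made and two are lost, all in the same step. C1-C9 drops to a single bond, C6-O2 drops to a single bond, and O10-C6 rises to a double bond. C1 carries the two methyl groups and C9 carries the fluorine. O7 leaves O10 and bridges these two carbons, which closes a three-membered ring in `C[C:1]1(C)[O:7][C@H:9]1F`. H7 passes from O7 to O2, and what remains of `O=C(OO)C1CC1` is the acid `O=C(O)C1CC1`, with its cyclopropane ring untouched.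

The step drawn here, read from left to right, is an epoxidation of an alkene by a peracid (the Prilezhaev reaction).

The saddle point and the minima on both sides were optimised at B3LYP-D3(BJ)/def2-SVP in the gas phase. Every other level named here is a single point on those structures. Two questions stand open for each level. How high does the saddle point lie above the separated molecules, and what energy separates the two sides of the reaction?

Energies are given in electronic energy at B3LYP-D3(BJ)/def2-SVP in the gas phase and a barrier is counted from the separated molecules, unless something else is named. At the level of the geometry, the calculation gives a barrier that comes to 10.2 kcal/mol above the separated molecules, in electronic energy at B3LYP-D3(BJ)/def2-SVP in the gas phase. The whole step comes with a -55.3 kcal/mol reaction energy between the separate, relaxed molecules of the two sides, in electronic energy at B3LYP-D3(BJ)/def2-SVP in the gas phase.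

What do the single points add? Take B3LYP/6-31G(d) to begin with. For the climb to the saddle point it yields a barrier that comes to 13.7 kcal/mol above the separated molecules, in electronic energy at B3LYP/6-31G(d)//B3LYP-D3(BJ)/def2-SVP in the gas phase. For the two sides of the reaction it yields a -53.1 kcal/mol reaction energy between the separate, relaxed molecules of the two sides, in electronic energy at B3LYP/6-31G(d)//B3LYP-D3(BJ)/def2-SVP in the gas phase. With B3LYP-D3(BJ)/def2-SVP as the reference, B3LYP/6-31G(d)//B3LYP-D3(BJ)/def2-SVP gives a barrier, counted from the separated molecules, that is 3.5 kcal/mol higher, in electronic energy in the gas phase.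

The next pair shares one functional and differs in basis set. What does the first of the two give? Its single point returns a barrier that comes to 13.7 kcal/mol above the separated molecules, in electronic energy at PBE0-D3(BJ)/def2-SVP//B3LYP-D3(BJ)/def2-SVP in the gas phase. The whole step stands at a -60.6 kcal/mol reaction energy between the separate, relaxed molecules of the two sides, in electronic energy at PBE0-D3(BJ)/def2-SVP//B3LYP-D3(BJ)/def2-SVP in the gas phase. With B3LYP-D3(BJ)/def2-SVP as the reference, PBE0-D3(BJ)/def2-SVP//B3LYP-D3(BJ)/def2-SVP gives a barrier, counted from the separated molecules, that is 3.5 kcal/mol higher, in electronic energy in the gas phase. And the second? Here the climb comes out as a barrier that comes to 16.1 kcal/mol above the separated molecules, in electronic energy at PBE0-D3(BJ)/def2-TZVP//B3LYP-D3(BJ)/def2-SVP in the gas phase. For the two sides the figure is a -57.3 kcal/mol reaction energy between the separate, relaxed molecules of the two sides, in electronic energy at PBE0-D3(BJ)/def2-TZVP//B3LYP-D3(BJ)/def2-SVP in the gas phase. With B3LYP-D3(BJ)/def2-SVP as the reference, PBE0-D3(BJ)/def2-TZVP//B3LYP-D3(BJ)/def2-SVP gives a barrier, counted from the separated molecules, that is 5.9 kcal/mol higher, in electronic energy in the gas phase.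

Two levels remain, and M06-2X/def2-TZVP is taken now. The saddle point there stands at a barrier that comes to 26.3 kcal/mol above the separated molecules, in electronic energy at M06-2X/def2-TZVP//B3LYP-D3(BJ)/def2-SVP in the gas phase. The two sides are separated by a -59.6 kcal/mol reaction energy between the separate, relaxed molecules of the two sides, in electronic energy at M06-2X/def2-TZVP//B3LYP-D3(BJ)/def2-SVP in the gas phase. With B3LYP-D3(BJ)/def2-SVP as the reference, M06-2X/def2-TZVP//B3LYP-D3(BJ)/def2-SVP gives a barrier, counted from the separated molecules, that is 16.1 kcal/mol higher, in electronic energy in the gas phase.

What, finally, does ωB97M-V/def2-TZVP give? Its single point returns a barrier that comes to 22.4 kcal/mol above the separated molecules, in electronic energy at ωB97M-V/def2-TZVP//B3LYP-D3(BJ)/def2-SVP in the gas phase. The whole step comes with a -57.3 kcal/mol reaction energy between the separate, relaxed molecules of the two sides, in electronic energy at ωB97M-V/def2-TZVP//B3LYP-D3(BJ)/def2-SVP in the gas phase. With B3LYP-D3(BJ)/def2-SVP as the reference, ωB97M-V/def2-TZVP//B3LYP-D3(BJ)/def2-SVP gives a barrier, counted from the separated molecules, that is 12.2 kcal/mol higher, in electronic energy in the gas phase.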